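`C/[CH:6]=[CH:2]/C.Clc1ccc([C:9](=[O:3])[O:8][OH:10])cc1>>C[C@@H:6]1[C@@H:2](C)[O:10]1.Clc1ccc([C:9]([OH:3])=[O:8])cc1`

`C/[CH:6]=[CH:2]/OC(F)(F)F.Clc1ccc([C:9](=[O:3])[O:8][OH:10])cc1>>C[C@H:6]1[C@H:2](OC(F)(F)F)[O:10]1.Clc1ccc([C:9]([OH:3])=[O:8])cc1`

The two reactions shown share their class: either one, taken from left to right as drawn, is an epoxidation of an alkene by a peracid (the Prilezhaev reaction).

One change separates the two drawings: the methyl member has a methyl group on C2, and the trifluoromethoxy member has a trifluoromethoxy group there, bound to C2 through its oxygen. Note to self: this group sits directly on an atom whose bonds change, on both sides of the arrow. On the left, C2 is an alkene carbon, double-bonded to C6; on the right, C2 is a ring carbon of the epoxide and bears the group there too.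

Left-hand side, both members: the alkene plus the peracid, with its chlorophenyl ring on C9. C9 is double-bonded to O3 and single-bonded to O8, and the chain runs on through O10 to H10. Right-hand side, both members: the epoxide plus the carboxylic acid. The epoxide is a three-membered ring of two carbons and one oxygen. New on the right: C6-O10 and C2-O10, which close that ring, and H10-O3. Gone from the left: O10-H10 and O10-O8. C6-C2 drops to a single bond. O8-C9 rises to a double bond and C9-O3 drops to a single bond, so in the acid O8 is the carbonyl oxygen and O3 the hydroxyl oxygen.

Lower means further towards the negative; at 1.0 kcal/mol or less apart, two reaction energies are too close to call; the reaction energies compared are electronic ones, for the gas phase; one definition serves both members: right-hand side less left-hand side, taken between the separate, relaxed molecules of the two sides; the same structures, those optimised at B3LYP-D3(BJ)/def2-SVP, are used at both levels.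

The methyl member's reaction energy at B3LYP-D3(BJ)/def2-SVP amounts to -51.1 kcal/mol, the trifluoromethoxy member's to -52.6 kcal/mol, so that the trifluoromethoxy member lies 1.5 kcal/mol lower.

At B3LYP-D3(BJ)/def2-TZVP the reaction energy of the methyl member is -48.6 kcal/mol and that of the trifluoromethoxy member -49.8 kcal/mol, so that the trifluoromethoxy member lies 1.2 kcal/mol lower.

The trifluoromethoxy member's reaction energy less the methyl member's equals the energy of an exchange on paper, in which the trifluoromethoxy member's reaction runs forwards and the methyl member's backwards.

The shifts from B3LYP-D3(BJ)/def2-SVP to B3LYP-D3(BJ)/def2-TZVP are +2.5 kcal/mol (the methyl member) and +2.8 kcal/mol (the trifluoromethoxy member); the difference reads -1.5 kcal/mol at B3LYP-D3(BJ)/def2-SVP and -1.2 kcal/mol at B3LYP-D3(BJ)/def2-TZVP and so changes by 0.3 kcal/mol.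

The count for this class covers 756 pairs built from 492 reactions: signs aside, the median is 2.8 kcal/mol for a reaction energy's shift and 0.2 kcal/mol for a difference's change, and 0.5 kcal/mol bounds the change in eight pairs out of ten; ranking is possible at B3LYP-D3(BJ)/def2-SVP for 418 pairs: at B3LYP-D3(BJ)/def2-TZVP the ranking comes out the same in 401, opposite in none, too close to call in 17; this pair was itself counted for the class.

Looking ahead to the next pair of this class, the difference at B3LYP-D3(BJ)/def2-SVP serves as the estimate at B3LYP-D3(BJ)/def2-TZVP, to within 0.5 kcal/mol eight times out of ten; the lower member stays the lower in 401 of 418 pairs that can be ranked; for a single reaction energy the median shift is 2.8 kcal/mol: at least twice a difference's 0.2 kcal/mol; what is measured is the change of level, not the error of either level.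

The rule, applied to this pair, misses by 0.3 kcal/mol, within the 0.5 kcal/mol allowed; the trifluoromethoxy member stays the lower member, at B3LYP-D3(BJ)/def2-SVP and at B3LYP-D3(BJ)/def2-TZVP.

How often such an estimate holds was counted on some computed cases of the class; for further cases it may hold less often.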